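Which way round does this azomethine ylide add to the alkyne, and how high is the barrier each way?

Let us begin with the drawings, before any energy comes in. The ylide is `C/[N+:5]([CH2-:7])=[CH:1]\C`. Its nitrogen, N5, carries a methyl group and has two carbon neighbours. One of them, C7, is a bare methylene end with a formal negative charge. The other, C1, is joined to N5 by a double bond and carries a methyl group and one hydrogen, while the formal positive charge stands on N5. The alkyne is `CCC[C:8]#[C:2]C`. The two ends of its triple bond are C2, which bears a methyl group, and C8, which bears a propyl group.

Now look for the fork. Each end of the ylide must find an end of the alkyne, and that can happen in two ways. Path 2 is drawn as `C/[N+:5]([CH2-:7])=[CH:1]\C.CCC[C:8]#[C:2]C>>CCC[C:8]1=[C:2](C)[CH2:7][N:5](C)[C@H:1]1C`. Here C1-C8 forms and C7-C2 forms, giving `CCCC1=C(C)CN(C)[C@H]1C`. Path 1 is drawn as `C/[N+:5]([CH2-:7])=[CH:1]\C.CCC[C:8]#[C:2]C>>CCC[C:8]1=[C:2](C)[C@@H:1](C)[N:5](C)[CH2:7]1`. Here C1-C2 forms and C7-C8 forms, giving `CCC[C:8]1=[C:2](C)[C@@H:1](C)[N:5](C)[CH2:7]1`. Each product is a ring of five atoms, and in each of them C1-N5 drops to a single bond and C2-C8 drops from a triple to a double bond. N5 with its methyl group stands between C1 and C7 in both rings. The two products differ in their neighbours: on path 2 the methyl-bearing C1 is bonded to the propyl-bearing C8, and on path 1 it is bonded to the methyl-bearing C2, with the methylene C7 bonded to C8.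

What might one predict from that alone? The forecaster reasoned that the two ends of the alkyne would be almost alike electronically. It thought that the two ends of the ylide differed by one methyl group alone. The forecaster argued that no strong bias would separate the two orientations, and it reasoned that the size of the groups meeting at each new bond should decide the matter. The forecaster judged that path 2 would force the methyl-bearing C1 and the propyl-bearing C8 into proximity. The forecaster expected that path 1 would have the lower barrier, with the bigger groups on opposite corners of the forming ring.

The level is ωB97M-V/def2-TZVP//B3LYP-D3(BJ)/def2-SVP in the gas phase, the energies are given in electronic energy and a barrier is counted from the separated molecules, unless something else is named. The blind forecast that path 1 would have the lower barrier does not hold: the barrier in electronic energy above the separated molecules at ωB97M-V/def2-TZVP//B3LYP-D3(BJ)/def2-SVP in the gas phase on path 2, 1.3 kcal/mol, and that on path 1, 1.4 kcal/mol, are about the same.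

How close are the two paths, then? The barrier in electronic energy above the separated molecules at ωB97M-V/def2-TZVP//B3LYP-D3(BJ)/def2-SVP in the gas phase of path 1 and that of path 2 lie 0.1 kcal/mol apart, which counts as about the same. Path 2 and path 1 lie too close to name a winner.

What do the two saddle points look like? On each path the reacting atoms form a ring of five atoms there. To follow the bonds and the atoms, we need one convention: charges are IAO charges and bond orders are Wiberg bond orders in the IAO basis, at B3LYP-D3(BJ)/def2-SVP. Take the two new bonds of each path in turn. C7-C2 and C1-C8 are about equally far along at the transition state of path 2, and at the transition state of path 1, C7-C8 and C1-C2 are about equally far along. The transition state is early in both paths.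

Next come the alkyne carbons, with C8 with a charge of -0.11 e at the transition state of path 2 and C2 with a charge of -0.08 e. The other pairing has C2 with a charge of -0.10 e at the transition state of path 1 and C8 with a charge of -0.09 e. The ylide carbons and the new bonds can be set side by side as well: the two paths are about the same in the mean share of their change in bond order that the two forming bonds have made, the charge on C1, the charge on C7 and the synchronicity, all at the transition state.

Now turn to the two ring products. The reaction energy in electronic energy between the separate, relaxed molecules of the two sides at ωB97M-V/def2-TZVP//B3LYP-D3(BJ)/def2-SVP in the gas phase on path 2, -89.7 kcal/mol, and that on path 1, -90.0 kcal/mol, are about the same.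

A further pair of barriers belongs beside the ones we began with: the barrier in electronic energy above the separated molecules at B3LYP-D3(BJ)/def2-SVP in the gas phase on path 2, -0.8 kcal/mol, and that on path 1, -0.8 kcal/mol, are about the same.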